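Which barrier does this step have in two kinds of calculation, and what do I allow for on a next step of its class?

Let us begin with the groups on the drawing, `CC[C+]([CH:2]=[CH2:7])/[CH:3]=[CH:9]/CC>>CCC1=[CH:3][C@@H:9](CC)[CH2:7][CH+:2]1`: an ethyl group sits on the cationic carbon, which bears no label, and a second ethyl group sits on C9, one of the two reacting ends. The other reacting end, C7, is a bare methylene end with two hydrogens.

As drawn, from left to right, this step is a 4 pi electrocyclic ring closure of a pentadienyl cation.

Now take the reactant atom by atom. It is an open chain of five carbons with the formal positive charge on its middle atom. On one side of that atom stands C2, which carries one hydrogen and is double-bonded to C7. On the other side stands C3, which carries one hydrogen and is double-bonded to C9. C9 holds one hydrogen beside its ethyl group. The C3-C9 double bond is drawn trans, with the ethyl group on C9 and the cationic carbon on opposite sides.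

C7 and C9 are the two ends of the chain, so joining them closes a ring. C7-C9 is the new bond, and it is the one bond that forms. C7-C2 drops to a single bond, and C3-C9 drops to a single bond.

The product holds a five-membered ring of C2, C3, C7, C9 and the carbon with the first ethyl group. That carbon is now double-bonded to C3. C9 is a stereocentre, drawn in one configuration, and C7 is a ring methylene group. C2 bears one hydrogen and the formal positive charge.

Gas phase, electronic energies, barriers from the reactant at its lowest located minimum; the geometries come from B3LYP-D3(BJ)/def2-SVP. 14.0 kcal/mol at B3LYP/def2-SVP, 13.1 kcal/mol at B3LYP-D3(BJ)/def2-SVP: this step's barrier moves by -0.9 kcal/mol between the two. In its class, 188 steps computed alike, the same change comes to -1.3 kcal/mol in the median and to between -2.4 kcal/mol and -0.2 kcal/mol in eight of ten: this step lies inside that span. For a next step of this class computed alike: add the class's median to the barrier at B3LYP/def2-SVP and allow for 1.1 kcal/mol: in eight of ten or more of these steps the sum lay that near the barrier at B3LYP-D3(BJ)/def2-SVP. This step's own sum, 12.7 kcal/mol, misses its barrier at B3LYP-D3(BJ)/def2-SVP by 0.4 kcal/mol: within the allowance; with nothing added the two barriers lie 0.9 kcal/mol apart; this step is one of the 188 steps counted.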